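As drawn in `[CH:6]#[N+:4][NH-:1].c1cc(C[C:7]#[CH:3])co1>>c1cc(C[c:7]2[nH:1][n:4][cH:6][cH:3]2)co1`, the three-atom chain carries hydrogen and nothing else on its two ends: one hydrogen on C6 and one on N1. The middle atom, N4, bears no hydrogen and has the formal positive charge, the formal negative charge stands on N1, and a triple bond joins N4 to C6. The other molecule is a furan ring with a side arm that ends in a carbon-carbon triple bond. The terminal carbon of that arm, C3, bears one hydrogen. The inner carbon, C7, bears a methylene group, and this methylene links C7 to a furan carbon one atom removed from the ring oxygen. The ends of the chain meet the two alkyne carbons: C6 forms a new bond to C3, and N1 forms a new bond to C7. Both triple bonds of the drawing are gone in the product, which carries no formal charge. New in it is a ring of five atoms, two neighbouring nitrogens and three carbons. There N1, C6 and C3 each bear one hydrogen, N4 bears none, and C7 bears the methylene.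

For this reaction's class there is a card (the numbers of one class's reactions, counted together), made from 30 reactions that we computed ourselves; as drawn, each is a 1,3-dipolar cycloaddition of a nitrile imine to an alkyne; these reactions all pair a nitrile imine with a terminal alkyne; of each the card counts the path that bonds the substituted carbon of the alkyne to the nitrogen end of the dipole. Energies are electronic energies at ωB97M-V/def2-TZVP//B3LYP-D3(BJ)/def2-SVP in the gas phase; a barrier counts from the separated molecules. The card's barriers have a median of 6.0 kcal/mol; eight of ten lie between 1.4 kcal/mol and 8.8 kcal/mol. Tried on its own members, each left out in turn, the median of the others misses the calculated barrier by 2.5 kcal/mol on the mean; 47% of these estimates lie within two kcal/mol. Left out in its turn, this reaction is given 6.0 kcal/mol. For this reaction the calculation gives a barrier of 9.0 kcal/mol. The range of eight in ten of the card's barriers has this one over its upper end. At 3.0 kcal/mol too low, the estimate's miss is about as large as the card's mean error of 2.5 kcal/mol. At the saddle point, the card has C6-C3 between 2.24 Å and 2.35 Å in eight of ten reactions and estimates 2.29 Å; calculated: 2.30 Å; the card has N1-C7 between 2.45 Å and 2.70 Å in eight of ten reactions and estimates 2.62 Å; calculated: 2.47 Å.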